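`C[C:3](C)([O:2]N)[CH2:4][NH2:1]`

Question: what does replacing the methyl group on O2 by an amino group do to the barrier of the exchange in which an oxygen substituent and an amino group trade places across two neighbouring carbons?

Begin with the structures as drawn. The amino member is `C[C:3](C)([O:2]N)[CH2:4][NH2:1]` and it goes to `C[C:3](C)([NH2:1])[CH2:4][O:2]N`; the methyl member is `C[O:2][C:3](C)(C)[CH2:4][NH2:1]` and it goes to `C[O:2][CH2:4][C:3](C)(C)[NH2:1]`. In each, C3 carries two methyl groups and O2, and C4 is a methylene carbon that carries the primary amino nitrogen N1. C3-O2 breaks and C4-N1 breaks, while C3-N1 forms and C4-O2 forms, and the reacting atoms form a ring of four atoms at the transition state. The group that varies sits directly on O2, an atom that gives up one bond and takes up another. The carbon skeleton and N1 are drawn alike in the two reactants.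

The forecaster reasoned that a nitrogen neighbour would pull density from O2 and weaken its bond to the tertiary carbon. It reasoned that this bond should then be easier to stretch. The forecaster thought that the neighbouring lone pair would also make the oxygen a keener nucleophile toward the methylene carbon. The forecaster expected both effects to help the amino member, by a margin that would stay moderate since only one of the two migrating atoms is touched.

For the energies, the level is ωB97M-V/def2-TZVP//B3LYP-D3(BJ)/def2-SVP in the gas phase and the energies are given in electronic energy, unless something else is named; a barrier is counted from the minimum at the reactant end of the path. On the order of the two barriers, the blind forecast that the amino member would have the lower barrier does not hold: the barrier in electronic energy above the minimum at the reactant end of the path at ωB97M-V/def2-TZVP//B3LYP-D3(BJ)/def2-SVP in the gas phase for the methyl member, 81.2 kcal/mol, is lower than that for the amino member, 84.0 kcal/mol. Put as a difference, the barrier in electronic energy above the minimum at the reactant end of the path at ωB97M-V/def2-TZVP//B3LYP-D3(BJ)/def2-SVP in the gas phase of the amino member lies 2.8 kcal/mol above that of the methyl member. The blind forecast of 3.0 kcal/mol for the gap by which the amino member would lie below the other, both barriers taken in electronic energy above the minimum at the reactant end of the path at ωB97M-V/def2-TZVP//B3LYP-D3(BJ)/def2-SVP in the gas phase, came out 5.8 kcal/mol too large.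

Now the two transition states, bond by bond; bond orders are Wiberg bond orders in the IAO basis and charges are IAO charges, at B3LYP-D3(BJ)/def2-SVP. The varied group stands on O2. The bond to ask about at the outset is the one from O2 to the tertiary carbon. In the amino member, C3-O2 is further along than C3-N1 at the transition state of the amino member, and at the transition state of the amino member, C3-O2 is further along than C4-N1. The new bond at O2 comes next: C3-O2 is further along than C4-O2 at the transition state of the amino member, and C4-N1 is further along than C4-O2 at the transition state of the amino member. Turning to the methyl member, C3-O2 is further along than C3-N1 at the transition state of the methyl member, and C3-O2 is further along than C4-O2 at the transition state of the methyl member. For its two bonds at N1, at the transition state of the methyl member, C3-N1 is further along than C4-N1.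

As to how evenly the four bonds change, the synchronicity at the transition state of the amino member, 0.63, is larger than that at the transition state of the methyl member, 0.57. On the substituted atom itself, the charge on O2 at the transition state of the amino member, -0.70 e, is more positive than that at the transition state of the methyl member, -0.77 e. On the other migrating atom, the charge on N1 at the transition state of the amino member, -0.43 e, is more negative than that at the transition state of the methyl member, -0.39 e. For the remaining quantities, the two members are about the same in the mean share of their change in bond order that the four forming and breaking bonds have made, the charge on C3 and the charge on C4, all at the transition state, and the transition state is central in both members. At the far end of the step, the reaction energy in electronic energy between the minima at the two ends of the path at ωB97M-V/def2-TZVP//B3LYP-D3(BJ)/def2-SVP in the gas phase for the methyl member, -1.8 kcal/mol, is lower than that for the amino member, 2.5 kcal/mol.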